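Which bonds have to be made and broken, and between which labelled atoms, in `CC[CH:9]=[N+:1]=[N-:8].FC(F)(F)[C:6]#[CH:2]>>CC[C@H:9]1[N:1]=[N:8][C:6](C(F)(F)F)=[CH:2]1`?

The step drawn here, read from left to right, is a 1,3-dipolar cycloaddition of a diazo compound to an alkyne.

Two bonds have to be made, C9-C2 and N8-C6, and each joins an atom of one molecule to an atom of the other. No pair of bonded atoms is parted in the step as drawn. What has to give way is bond order: C9-N1 drops to a single bond, and C2-C6 drops to a double bond. N1-N8 is drawn as a double bond on both sides of the arrow.

The diazo compound `CC[CH:9]=[N+:1]=[N-:8]` has C9, N1 and N8 in a row, joined by two double bonds. N1 carries the formal positive charge and N8 the formal negative charge. C9 bears one hydrogen and an ethyl group. The alkyne `FC(F)(F)[C:6]#[CH:2]` has its triple bond between C2 and C6; C2 bears one hydrogen and C6 bears the trifluoromethyl group. The two ends of the diazo unit are the atoms that take up new bonds: C9 pairs with C2, the carbon with the hydrogen, and N8 pairs with C6, the carbon with the trifluoromethyl group. N1 takes up no new bond. The ethyl group and the trifluoromethyl group stand outside the bonds that change.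

The product `CC[C@@H:9]1[CH:2]=[C:6](C(F)(F)F)[N:8]=[N:1]1` holds a new ring through C9, N1, N8, C6 and C2, and it carries no formal charges. C9 now bears its ethyl group, its hydrogen, N1 and C2, and it is drawn as a stereocentre of one configuration.

Both barriers count from the separated molecules, at B3LYP-D3(BJ)/def2-SVP in the gas phase, with geometries and harmonic frequencies of that level; in this class two molecules meet at the saddle point. Vibrations keep half a quantum each even at absolute zero: the zero-point energy; its change on the way to the saddle point goes into the barrier. This reaction's barrier: 5.8 kcal/mol in electronic energy, 6.8 kcal/mol with zero-point energy; the correction is +1.0 kcal/mol. Four in five of 227 counted reactions of the class show a correction from +0.5 kcal/mol to +1.2 kcal/mol, median +0.8 kcal/mol. What to try on a further reaction of the class: add 0.8 kcal/mol, allow a margin of 0.4 kcal/mol; at least four cases in five stayed inside that. This reaction's own sum, 6.6 kcal/mol, misses the computed 6.8 kcal/mol by 0.2 kcal/mol: inside the margin.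

How often such an estimate holds was counted on some computed cases of the class; for further cases it may hold less often.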